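Student: In this reaction, which atoms change their bonds, and what does each reacting carbon carry on either side of the arrow?

Tutor: Start with the groups drawn in `CO[C:10](=[CH:11]/[CH:6]=[CH2:8])/[CH:7]=[CH:9]\[CH3:4]>>CO[C:10](/[CH:11]=[CH:6]\[CH3:8])=[CH:7]/[CH:9]=[CH2:4]`: the reactant is an open chain of seven carbons, with a methyl group, C4, at one end and a methylene end, C8, at the other.

The step drawn here, read from left to right, is a [1,7]-sigmatropic hydrogen shift.

The hydrogen in question is H4, one of the three on C4. Next to C4 stands C9, a carbon with one hydrogen, doubly bonded to C7. Next to C8 stands C6, also a carbon with one hydrogen. Between these two stretches, C7 is joined to C10, C10 is doubly bonded to C11, and C11 is joined to C6. Read from C4, the chain therefore runs single, double, single, double, single, double: C4-C9 single, C9-C7 double, C7-C10 single, C10-C11 double, C11-C6 single, C6-C8 double. The one group on the chain that is neither carbon nor hydrogen is the methoxy group. Its oxygen stands on C10, three bonds from C4 and three bonds from C8.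

Now the changes. One bond forms, H4-C8, and one bond breaks, H4-C4. Along the chain, C4-C9, C7-C10 and C11-C6 each rise to a double bond, while C9-C7, C10-C11 and C6-C8 each drop to a single bond.

In the product, C8 bears the former H4 as a new methyl group, C4 is a new methylene end, and C10 keeps its methoxy group with a new double bond to C7. Without the labels, the structures on the two sides of the arrow are identical.

B3LYP-D3(BJ)/def2-SVP, gas phase, for energies, geometries and harmonic frequencies alike; in this class one molecule passes through the saddle point, and both barriers count from the reactant at its lowest located minimum.

Added here is the change in zero-point energy, the energy that a molecule's vibrations keep even at absolute zero.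

In electronic energy 22.7 kcal/mol, with zero-point energy 20.2 kcal/mol: this reaction's correction comes to -2.5 kcal/mol.

In the 333 reactions counted for this class the median correction is -2.6 kcal/mol, four in five from -3.0 kcal/mol to -2.2 kcal/mol.

Among these reactions a correction of -2.6 kcal/mol brought the electronic barrier to the one with zero-point energy, within a margin of 0.4 kcal/mol, in at least four cases in five.

What the median correction gives here, 20.1 kcal/mol, misses the computed 20.2 kcal/mol by 0.1 kcal/mol: inside the margin.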